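The bonds to be made in `[H]/N=[C:8](/C[C:5](C)=[O:9])[NH2:1]>>[H]/N=[C:8]1/C[C:5](C)([NH2:1])[O:9]1` are C5-N1 and C8-O9, the one to be broken is C8-N1, and C5-O9 drops to a single bond. What is called its class here: steps of two public data sets, computed anew, whose bonds form, break and change in order between the same elements and in the same pattern as this one's. The reactant is an open chain of four carbon atoms and carries no formal charge. A methyl group stands at one end, bonded to C5, the carbon of a ketone whose oxygen is O9. A methylene group joins C5 to C8, the carbon of an amidine at the other end. C8 bears three groups: that methylene group, an amino group whose nitrogen is N1, and an imine nitrogen that carries one hydrogen. N1 carries two hydrogens and has C8 as its one bonded heavy atom. In the reactant N1 and O9 stand on different carbons, N1 on C8 and O9 on C5, and the methylene carbon lies between those two carbons. Three parts lie outside the bonds that change: the methyl group on C5, the methylene group and the imine group on C8. No hydrogen changes its atom in this step. At the saddle point the reacting atoms form a ring of four atoms: C5, N1, C8 and O9. The product is also neutral and holds a new ring of four atoms, made up of C8, the methylene carbon, C5 and O9. C5 now bears the methyl group, the amino group through the new bond to N1, and O9 as a ring member alongside the methylene carbon. C8 keeps its imine group and has O9 in the place of N1. Both barriers are electronic energies in the gas phase, counted from the minimum at the reactant end of the path, on geometries from B3LYP-D3(BJ)/def2-SVP. This step's barrier is 79.3 kcal/mol at M06-2X/def2-TZVP and 77.4 kcal/mol at ωB97M-V/def2-TZVP: it moves by -1.9 kcal/mol. Its class, 96 steps computed alike, has a median of -0.6 kcal/mol for that change, with eight of ten from -2.4 kcal/mol to +0.5 kcal/mol: this step lies inside that span. For a next step of this class computed alike: add the class's median to the barrier at M06-2X/def2-TZVP and allow for 1.8 kcal/mol: in eight of ten or more of these steps the sum lay that near the barrier at ωB97M-V/def2-TZVP. For this step the sum is 78.7 kcal/mol and the barrier at ωB97M-V/def2-TZVP 77.4 kcal/mol: 1.3 kcal/mol apart, within the allowance; without the median added the miss is 1.9 kcal/mol; this step is itself among the 96 steps counted.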